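Start with what sits on the reacting atoms in this pair: `Br[C:3]#[N+:6][O-:1].O=C1C=CC(=O)[CH:4]=[C:5]1Br>>O=C1C=CC(=O)[C@H:4]2[C:3](Br)=[N:6][O:1][C@@:5]12Br`. On the left stands bromonitrile oxide, a short chain with bromine at one end. C3 carries the bromine and is triple-bonded to N6. N6 has a formal plus charge and carries O1, which has a formal minus charge. On the right stands a bromoquinone, a six-membered ring with two carbonyl groups opposite each other and two carbon-carbon double bonds in the ring. The double bond that reacts is C4-C5. C5 bears a bromine and C4 a hydrogen, and each of these two carbons sits right next to a carbonyl carbon. The other ring double bond has a hydrogen on each of its carbons, and it stands unchanged in the product.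

Now read the product from the same atoms. The carbon end of the chain, C3, is bonded to C4, the carbon with the hydrogen. The oxygen end, O1, is bonded to C5, the carbon with the bromine. A new ring closes through O1, N6, C3, C4 and C5. It holds one oxygen, one nitrogen and three carbons, with O1 and N6 side by side, and it shares C4 and C5 with the six-membered ring. Both bromines stay on the carbons that carried them. C3 now has C4 as a new neighbour and a double bond to N6. C4 and C5 each had three neighbours and now have four. The formal charges on N6 and O1 are gone, and both carbonyl groups stand as they did.

Energies are electronic, at B3LYP-D3(BJ)/def2-SVP; the barrier is counted from the complex of the two partners; each number in a solvent rests on single points at the gas-phase geometries and is set against the gas phase; 0.5 kcal/mol or less counts as about the same. The calculation finds a barrier of 10.9 kcal/mol in the gas phase for this step. Acetonitrile raises the barrier by 0.5 kcal/mol in the conductor-like model and raises it by 0.3 kcal/mol in SMD: both count as about the same as in the gas phase. Toluene raises the barrier by 0.3 kcal/mol in the conductor-like model and raises it by 0.4 kcal/mol in SMD: both count as about the same as in the gas phase. Acetonitrile and toluene leave the barrier about where the other does, 0.2 kcal/mol apart, both in the conductor-like model. Charges are IAO charges. The labelled atoms are C3, N6 and O1 of the bromonitrile oxide and C4 and C5 of the quinone ring, and at them C3-C4 and O1-C5 form, C4-C5 drops to a single bond and C3-N6 drops to a double bond. Signs aside, the labelled atoms bear 0.24 e less charge at the transition state than at the reactant end of the path. In every 100 steps computed alike whose labelled atoms bear over 0.10 e less charge, signs aside, at the transition state, acetonitrile in the conductor-like model lowers the barrier in 30, raises it in 35 and leaves it about the same in 35: this step belongs to the 35 with about the same barrier; in SMD acetonitrile leaves this step's barrier about the same.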